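`[CuH:4]<-1(<-[CH:1](=[CH2:2]1)CN([C@@H]1CCCC[C@H]1NC(=O)c1cc(c(Cl)cc1)Cl)C)<-[C]1N(CCN1c1c(cc(C)cc1C)C)c1c(C)cc(cc1C)C`

The organic partner is an allylic amine, held side-on at its terminal alkene through C1 and C2 on Cu4, in this copper hydride complex: `[CuH:4]<-1(<-[CH:1](=[CH2:2]1)CN([C@@H]1CCCC[C@H]1NC(=O)c1cc(c(Cl)cc1)Cl)C)<-[C]1N(CCN1c1c(cc(C)cc1C)C)c1c(C)cc(cc1C)C>>[Cu:4]([CH2:2][CH2:1]CN([C@H]1[C@H](NC(=O)c2ccc(c(c2)Cl)Cl)CCCC1)C)<-[C]1N(c2c(cc(cc2C)C)C)CCN1c1c(C)cc(cc1C)C`. C2 is the terminal carbon of the alkene, and C1 carries the side chain, a tertiary amine with a methyl group and a cyclohexane ring that ends in a dichlorophenyl amide. An arrow in the drawing marks a ligand atom that lends electrons to the metal, and arrows from neighbouring carbons stand together for one side-on hold. Besides the alkene, Cu4 holds the hydrogen H4. What else sits on the metal? The ligands of Cu4 at the start include a dimesityl imidazolidinylidene carbene. Which atoms move? As the drawing has it, C1-H4 forms while Cu4-H4 and Cu4-C1 break. The end structure shows Cu4 bonded to C2 as an alkyl group, with the carbene still in place and the former H4 on C1. What kind of step is this? In kind, the step is an insertion of an alkene into a copper-hydrogen bond that leaves copper on the end carbon. Who chose that direction? The drawing fixed the direction of addition, the calculation did not find it, and the direction with Cu4 on C1 is not told here. What of the amine and the amide? No other reactive group of the molecule was tested. Behind both geometries and energies stands OrbMol v2, which is a neural network potential; it was trained to reproduce ωB97M-V/def2-TZVPD, and geometries and energies carry a correction from a small network, which learned at that level from related steps but from none that leave copper on the end carbon. The complex was computed as a singlet throughout. How does the metal core change on the way up? Cu4-H4 goes from 1.58 Å in the starting form to 1.62 Å at the top of the barrier. Cu4-C1 goes from 2.05 Å in the starting form to 2.03 Å at the top of the barrier. And the alkene? C1-C2 is 1.37 Å in the starting form and 1.44 Å at the top of the barrier. How much of the new bond is in place at the saddle point? C1-H4 is 1.59 Å at the top of the barrier. What can be said of the final form? Bond lengths at the end are left out, as too few were checked. What does the step cost in energy? Counting starts at the first minimum, in gas-phase electronic energy. The step requires a climb of 16.5 kcal/mol to the saddle point. A single starting conformer stands behind the barrier. Where does it finish? The end lies 16.7 kcal/mol below the start, which leaves a return barrier of 33.2 kcal/mol. Zero-point energy is missing from the electronic energies, while a hydrogen moves in this step. Just this step of the cycle was computed.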